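`CCC/[C:9]([CH2:4]CC)=[O+:8]/[O-:5]>>CCC/[C:9](=[CH:4]/CC)[O:8][OH:5]`

`CCOC/[C:9]([CH2:4]OCC)=[O+:8]/[O-:5]>>CCOC/[C:9](=[CH:4]/OCC)[O:8][OH:5]`

Each of the two reactions drawn here, read from left to right, is a 1,4-shift of a hydrogen from the syn alkyl group of a carbonyl oxide to its end oxygen.

One swap separates the two drawings: ethyl in the ethyl member, ethoxy in the ethoxy member. The position that varies is C4, a carbon bonded to C9 and carrying H4, and the ethyl or ethoxy group stands directly on it. That places the group on an atom in a bond that breaks. The same swap appears on the other arm of C9, which is a propyl chain in the ethyl member and an ethoxymethyl chain in the ethoxy member. Each starting molecule is a carbonyl oxide: C9 is double-bonded to O8, which carries a positive charge, and O8 is joined to O5, which carries a negative charge. The bond changes are the same in both reactions. H4-O5 forms and H4-C4 breaks. C4-C9 rises to a double bond, and C9-O8 drops to a single bond. Each product is a hydroperoxide: O8 stays joined to C9 and to O5, and O5 now carries the former H4. C4 keeps its ethyl or ethoxy group and is now a carbon of the new double bond.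

For either member a barrier is the height above the reactant at its lowest located minimum; which barrier is the lower is said only for gaps over 1.0 kcal/mol; both media are asked on one set of geometries, optimised in the gas phase; electronic energy and the level B3LYP-D3(BJ)/def2-SVP hold for every barrier here. In the gas phase the calculation gives 18.4 kcal/mol for the ethyl member and 24.1 kcal/mol for the ethoxy member: the ethyl member has the lower one, by 5.7 kcal/mol. For the ethyl member the barrier in a conductor-like polarizable continuum model of acetonitrile is 21.6 kcal/mol, for the ethoxy member it is 26.9 kcal/mol; between the two lies a gap of 5.3 kcal/mol, the ethyl member being the lower. The ethyl member's barrier moves by +3.2 kcal/mol from the gas phase to the conductor-like model of acetonitrile, the ethoxy member's by +2.8 kcal/mol; the gap between the two, counted as the ethoxy member's barrier less the ethyl member's, changes from +5.7 kcal/mol to +5.3 kcal/mol, by 0.4 kcal/mol. With 82 pairs of 38 reactions of this class counted, the sizes of the moves have these medians: 2.2 kcal/mol for a barrier, 0.9 kcal/mol for a gap; for eight of ten gaps the move is 1.9 kcal/mol or less; 54 of the pairs have a gap that is called in the gas phase: in the conductor-like model of acetonitrile the order is kept in 46 of these, turned round in 1 and too close to call in 7; the count holds this pair too. If a further pair of this class is in question, carry the gap over from the gas phase to the conductor-like model of acetonitrile unchanged and allow 1.9 kcal/mol, which covers eight cases of ten; against a gap's 0.9 kcal/mol, a barrier's own median move is 2.2 kcal/mol: twice as much or more; how true the continuum model is lies outside these numbers. This pair's own move of the gap, 0.4 kcal/mol, lies within the 1.9 kcal/mol of eight in ten; and the order stands: the lower barrier is the ethyl member's in the gas phase and in the conductor-like model of acetonitrile.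

How often such an estimate holds was counted on some computed cases of the class; for further cases it may hold less often.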